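The forecaster's first thought went to the benzene ring and to what it would have to give up. The step in question is `O=C(c1c[cH:4][cH:9][cH:2][c:10]1[O:7][CH2:11][CH:5]=[CH2:8])C(F)(F)F>>O=C(C1=C[CH:4]=[CH:9][C@H:2]([CH2:8][CH:5]=[CH2:11])[C:10]1=[O:7])C(F)(F)F`. The step drawn here, read from left to right, is a Claisen-type [3,3]-sigmatropic rearrangement of an allyl vinyl or allyl aryl ether, sulfide or amine.

On the left, the benzene ring carries O7 on C10, and O7 carries the allyl chain C11, C5, C8. The trifluoroacetyl group stands on one ring neighbour of C10, and the other ring neighbour, C2, bears hydrogen. On the right, C8 is bonded to C2, C2 is a saturated ring carbon, and C10 is a ketone carbon. C2-C8 forms, O7-C11 breaks, C10-O7 rises to a double bond, C11-C5 rises to a double bond, and C5-C8 drops to a single bond.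

The forecaster reasoned that the ring would be given up for a cyclohexadienone and that this cost would put the barrier above that of a simple aliphatic allyl vinyl ether. The trifluoroacetyl group was expected to pull electron density from the ring and the oxygen, which should weaken the nucleophilic character of C2 and raise the barrier slightly. The forecaster thought this effect would stay small on a largely nonpolar step. The new carbonyl at C10 was thought to gain some conjugation with the acyl group, and that should compensate in part. The forecaster concluded that the barrier would lie a little above that of the parent aryl ether. For the geometry, the forecaster pictured a loose and rather symmetric transition state. It expected the breaking O7-C11 bond to be stretched well beyond its normal length, while the forming C2-C8 bond should still be long. The forecaster concluded that the transition state would be central.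

For the energies of the path, here the level is ωB97M-V/def2-TZVP//B3LYP-D3(BJ)/def2-SVP in the gas phase, energies are told in electronic energy and a barrier is measured from the reactant at its lowest located minimum, save where something else is named. The calculation gives a barrier of 39.6 kcal/mol at ωB97M-V/def2-TZVP//B3LYP-D3(BJ)/def2-SVP in the gas phase, in electronic energy, above the reactant at its lowest located minimum. The blind forecast of 32.0 kcal/mol for the barrier in electronic energy above the reactant at its lowest located minimum at ωB97M-V/def2-TZVP//B3LYP-D3(BJ)/def2-SVP in the gas phase turned out 7.6 kcal/mol too low. Across the whole step there is a reaction energy of 9.7 kcal/mol at ωB97M-V/def2-TZVP//B3LYP-D3(BJ)/def2-SVP in the gas phase, in electronic energy, between the reactant and the product, each at its lowest located minimum.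

The saddle point itself has a single imaginary frequency of 350i cm-1. There the six atoms O7, C11, C5, C8, C2 and C10 form a ring lying roughly as in the chair form of cyclohexane, and a bond that changes lies outside it. The new bond appears in the optimised structures with C2-C8 at 1.57 Å at the product end of the path and C2-C8 at 2.22 Å at the transition state. The forecast of 2.25 Å for C2-C8 turned out 0.03 Å too long, which counts as a hit. The bond to the oxygen appears with O7-C11 at 1.44 Å at the reactant end of the path and O7-C11 at 2.16 Å at the transition state. The forecast of 1.95 Å for O7-C11 turned out 0.21 Å too short.

To say how far each bond has come: by bond order is meant the Wiberg bond order in the IAO basis, by charge the IAO charge, at B3LYP-D3(BJ)/def2-SVP. The saddle point has a bond order of 0.36 for C2-C8 at the transition state beside a bond order of 0.26 for O7-C11. Among the other bonds of the chain and the oxygen, the structure has a bond order of 1.48 for C10-O7, a bond order of 1.52 for C11-C5 and a bond order of 1.42 for C5-C8. Within the carbon ring it has a bond order of 1.16 for C2-C10, a bond order of 1.28 for C2-C9 and a bond order of 1.53 for C9-C4. The oxygen O7 carries a charge of -0.36 e on O7 at the reactant end of the path and a charge of -0.44 e on O7 at the transition state. The methylene carbon C11 carries a charge of -0.04 e on C11 at the reactant end of the path and a charge of -0.14 e on C11 at the transition state.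

The path runs in one stage. Along the path O7-C11 changes before C2-C8. C2-C8 makes up 54% of the stretching of the two forming and breaking bonds in the imaginary mode, and O7-C11 makes up 46% of the stretching of the two forming and breaking bonds in the imaginary mode. C2-C8 has covered 39% of the way to its product bond order at the transition state, and O7-C11 has covered 72% of the way to its product bond order. At the transition state, O7-C11 is further along than C2-C8. On average the two forming and breaking bonds stand at 55% of their change in bond order at the transition state. The blind forecast that the transition state would be central holds: the saddle point is central.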